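Let us begin with what our forecaster has in front of it: the structures, the bonds that change, the level, the medium and the question. It has no energy, no length and no charge from the calculation. We put the same drawing on the board: `C[c:7]1[n:11][cH:3][cH:10][n:1][n:4]1.C[CH:6]=[CH2:2]>>C[C@@:7]12[N:11]=[CH:3][C@@H:10]([N:1]=[N:4]1)[CH2:2][C@H:6]2C`. The step drawn here, read from left to right, is a Diels-Alder reaction of an azine with an alkene. Here partner A is `C[c:7]1[n:11][cH:3][cH:10][n:1][n:4]1`, which bears N1, C3, N4, C7, C10 and N11, and partner B is `[CH2:2]=[CH:6]C`, which bears C2 and C6.

Let us read the drawing slowly. Partner A is a six-membered ring with three nitrogens. C7 carries the methyl group and stands between N4 and N11. C10 carries a hydrogen and stands between N1 and C3. In partner B, C6 carries the methyl group and C2 is the methylene end. Reading from left to right, C7-C6 forms, C10-C2 forms and C6-C2 drops to a single bond. The product is a bicycle in which N1 and N4 are joined by a double bond, N11 and C3 are joined by a double bond, and C2 and C6 bridge C7 and C10.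

What would somebody make of this with nothing but the drawing? From these structures one would expect a ring with three nitrogens to be electron-poor. The forecaster reasoned that propene would be mildly electron-rich and that electrons would flow from the alkene into the ring. It reasoned that C7 should be the more electron-poor of the two reacting ring carbons, and that C10 should be less so. The forecaster thought the terminal carbon C2 would carry most of the donor character of the alkene. It reasoned that the drawn pairing would set that terminus on the less electrophilic ring carbon and bring the two methyl-bearing carbons next to each other. The forecaster concluded that the two forming bonds should be clearly unequal, with C10-C2 the shorter and C7-C6 the longer. It argued that the unactivated alkene and the methyl on the ring should both make the climb harder. The forecaster assumed that the complex of the partners would be only weakly bound. It expected the transition state to sit roughly midway along the path. From such reasoning the forecaster guessed a barrier and a length for each forming bond.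

Now we leave the drawing and turn to the calculation. The path runs in one stage, and the saddle point carries a single imaginary frequency of 504i cm-1. Within that mode, of the stretching of the two forming bonds in the imaginary mode, C7-C6 makes up 42%, and of the stretching of the two forming bonds in the imaginary mode, C10-C2 makes up 58%. The optimised structure has C7-C6 measuring 2.21 Å at the transition state; the forecast of 2.50 Å for C7-C6 came out 0.29 Å too long. Its partner bond comes next, with C10-C2 measuring 2.06 Å. The forecast of 2.15 Å for C10-C2 came out 0.09 Å too long, which counts as a hit. For scale, the path closes with C7-C6 measuring 1.58 Å at the product end of the path and C10-C2 measuring 1.56 Å.

Next we need a yardstick, and by bond order is meant the Wiberg bond order in the IAO basis, by charge the IAO charge, at B3LYP-D3(BJ)/def2-SVP. How far have the two new bonds come? The calculation has a C7-C6 bond order of 0.36 at the transition state and a C10-C2 bond order of 0.45. Around the ring and across the alkene, we read an N4-N1 bond order of 1.63, an N11-C3 bond order of 1.64 and a C6-C2 bond order of 1.46. Put on a common scale, C7-C6 stands at 39% of its change in bond order, and C10-C2 stands at 47% of its change in bond order. The two forming bonds have made 43% of their change in bond order on average, and the blind forecast that the transition state would be central holds: the transition state is central.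

What do the orbitals of the two partners look like? On the board, the gap from the HOMO of partner A to the LUMO of partner B at B3LYP-D3(BJ)/def2-SVP, 6.8 eV, is larger than the gap from the HOMO of partner B to the LUMO of partner A at B3LYP-D3(BJ)/def2-SVP, 4.9 eV. As for charge, partner B has given up 0.10 e of charge at the transition state, and partner A has taken up 0.10 e of charge at the transition state.

That leaves the energies. What follows is electronic energy at ωB97M-V/def2-TZVP on geometries from B3LYP-D3(BJ)/def2-SVP in the gas phase wherever nothing else is named, with each barrier counted from the complex of the two partners. Overall, the calculation has a reaction energy in electronic energy between the minima at the two ends of the path at ωB97M-V/def2-TZVP//B3LYP-D3(BJ)/def2-SVP in the gas phase that comes to -14.0 kcal/mol. Our opening figure for the climb is a barrier of 23.0 kcal/mol in electronic energy above the complex of the two partners at B3LYP-D3(BJ)/def2-SVP in the gas phase. Beside it we write down a barrier of 17.3 kcal/mol in electronic energy above the separated molecules at B3LYP-D3(BJ)/def2-SVP in the gas phase. Keep basis-set superposition in mind: with a double-zeta basis, partners that sit close use each other's basis functions, so the complex and the saddle point both come out a few kcal/mol too low relative to the separated molecules. We can split that climb by partner: the 23.8 kcal/mol of electronic energy to distort partner A, the 12.7 kcal/mol of electronic energy to distort partner B and the electronic interaction energy of -19.2 kcal/mol between them add up to the barrier of 17.3 kcal/mol in electronic energy above the separated molecules at B3LYP-D3(BJ)/def2-SVP in the gas phase. Two continuum media go on the board as well. Going from the gas phase to the SMD (solvation model based on density) continuum model of acetonitrile at B3LYP-D3(BJ)/def2-SVP, in electronic energy, moves the barrier, counted from the separated molecules, by 0.7 kcal/mol, which counts as about the same. Going from the gas phase to the SMD (solvation model based on density) continuum model of toluene at B3LYP-D3(BJ)/def2-SVP, in electronic energy, raises the barrier, counted from the separated molecules, by 1.5 kcal/mol. Back in the gas phase, one functional gives a barrier of 22.9 kcal/mol in electronic energy above the complex of the two partners at M06-2X/6-311+G(d,p)//B3LYP-D3(BJ)/def2-SVP in the gas phase. Another brings a barrier of 25.9 kcal/mol in electronic energy above the complex of the two partners at ωB97X-D/6-311+G(d,p)//B3LYP-D3(BJ)/def2-SVP in the gas phase. Our reference figure is a barrier of 25.1 kcal/mol in electronic energy above the complex of the two partners at ωB97M-V/def2-TZVP//B3LYP-D3(BJ)/def2-SVP in the gas phase, and the blind forecast of 27.0 kcal/mol for the barrier in electronic energy above the complex of the two partners at ωB97M-V/def2-TZVP//B3LYP-D3(BJ)/def2-SVP in the gas phase came out 1.9 kcal/mol too high, which counts as a hit.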